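In the reactant `CS[C:1](=[S:3])[O:8][CH2:6][C@@H:7](C)C(F)(F)F`, C1 bears a methylsulfanyl group, the doubly bonded sulfur S3 and the singly bonded oxygen O8. O8 is joined to the methylene carbon C6, and C6 to C7, which carries H7, a methyl group and a trifluoromethyl group. With C6 as the fourth substituent, C7 has four different groups and is drawn as a stereocentre of defined configuration. The product side holds two separate molecules: `CS[C:1]([SH:3])=[O:8]`, a carbonyl compound that bears a thiol group at S3, and `C[C:7](C(F)(F)F)=[CH2:6]`, an alkene with a methylene end at C6 and both the methyl and the trifluoromethyl groups on C7. The step drawn here, read from left to right, is a Chugaev elimination. S3-H7 is the new bond on the product side, while C7-H7 and C6-O8 are gone. H7 passes from C7 to S3. C7-C6 rises to a double bond, O8-C1 rises to a double bond, and C1-S3 drops to a single bond. At the transition state the reacting atoms form a ring of six atoms. In the alkene, C7 is no longer a stereocentre. The geometries come from B3LYP-D3(BJ)/def2-SVP and stay the same at both levels; a reaction energy is the difference between the separate, relaxed molecules of the two sides; all energies are electronic energies in the gas phase. This step's reaction energy is 15.2 kcal/mol at B3LYP-D3(BJ)/def2-SVP and 12.3 kcal/mol at ωB97M-V/def2-TZVP: the reaction energy shifts by -2.9 kcal/mol. Within the class, over 148 counted steps, the median shift is -2.2 kcal/mol, with eight of ten between -3.2 kcal/mol and -0.7 kcal/mol; this step, one of those counted, lies inside that span. With a further step of this class in hand, the estimate of the reaction energy at ωB97M-V/def2-TZVP is the value at B3LYP-D3(BJ)/def2-SVP less 2.2 kcal/mol, give or take 1.5 kcal/mol, as far as that span reaches from the median; such a margin covers the move from one level to the other and says nothing of the error left at the second. Worked on this step, 15.2 kcal/mol less 2.2 kcal/mol makes 13.0 kcal/mol, against 12.3 kcal/mol at ωB97M-V/def2-TZVP, a gap of 0.7 kcal/mol, inside the margin.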